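`C[O:5][CH2:1][CH:9](C)[NH:3]N`

Look at what sits on the two carbons you will care about. C1 is a methylene carbon bearing the methoxy oxygen O5. Its neighbour C9 bears a methyl group, a hydrogen and N3, a nitrogen that carries one hydrogen and a second nitrogen. C1 and C9 stay bonded on both sides of the reaction. Here is the whole change: `C[O:5][CH2:1][CH:9](C)[NH:3]N>>C[O:5][CH:9](C)[CH2:1][NH:3]N`. You can see that O5 has moved over to C9 and N3 over to C1. Four bonds are involved: C1-N3 and C9-O5 form, while C1-O5 and C9-N3 break. The atoms C1, N3, C9 and O5 make up a ring of four atoms at the transition state.

What should you forecast from these structures alone? The forecaster reasoned that N3 would use its lone pair to reach over to C1 and bridge the two carbons. It judged that O5 would be a poor bridging partner and that its departure from C1 would need the incoming N3. The forecaster concluded that C1-N3 would change before C9-N3. It pictured a path in two stages, with N3 bridging and then O5 swinging across to C9. The two ends should lie close in energy, so the forecaster expected a central transition state. It reasoned that the height of the barrier would come from breaking a carbon-oxygen bond unaided and from forcing a bridged geometry.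

Now let us walk the path from the reactant end, with two conventions in mind. Unless something else is named, an energy here is an electronic energy at B3LYP-D3(BJ)/def2-SVP in the gas phase, and a barrier is counted from the minimum at the reactant end of the path. Also, bond orders are Wiberg bond orders in the IAO basis.

Watch C1 and N3: at 3% of the stretch of the path in which the bonds change the electronic energy at B3LYP-D3(BJ)/def2-SVP in the gas phase is 25.3 kcal/mol above the minimum at the reactant end of the path, with C1-N3 at 2.15 Å (bond order 0.07), C9-O5 at 2.45 Å (0.02), C1-O5 at 1.60 Å (0.85), C9-N3 at 1.49 Å (0.94).

Where does the transition state lie? The transition state lies at 50% of the stretch of the path in which the bonds change. The blind forecast that the transition state would be central holds: the four forming and breaking bonds have made 52% of their change in bond order at the transition state, on average: by that measure (under 40% early, over 60% late) it is central; where it lies on the way, in per cent of the stretch, is another measure. Compare the two bonds at C9: at the transition state, C9-N3 is further along than C9-O5.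

How high is that saddle? The calculation gives a barrier of 85.6 kcal/mol in electronic energy above the minimum at the reactant end of the path at ωB97M-V/def2-TZVP//B3LYP-D3(BJ)/def2-SVP in the gas phase. Beside it stands a barrier of 85.9 kcal/mol in electronic energy above the minimum at the reactant end of the path at B3LYP-D3(BJ)/def2-SVP in the gas phase. The blind forecast of 55.0 kcal/mol for the barrier in electronic energy above the minimum at the reactant end of the path at B3LYP-D3(BJ)/def2-SVP in the gas phase lies 30.9 kcal/mol under the calculated value.

Do the bonds change together or one after the other? Along the path C9-N3 lags behind C1-O5, and along the path C1-N3 changes before C9-O5. Now the two bonds at N3: the blind forecast that C1-N3 would change before C9-N3 along the path stays open: the calculation does not settle it. For the course of the path as a whole: the forecast that the path would run in two stages does not hold: along the path the bonds change in one stage.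

Back on the path, look at O5 and C9: at 97% of the stretch of the path in which the bonds change the electronic energy at B3LYP-D3(BJ)/def2-SVP in the gas phase is 32.9 kcal/mol above the minimum at the reactant end of the path, with C1-N3 at 1.45 Å (bond order 0.98), C9-O5 at 1.77 Å (0.78), C1-O5 at 2.38 Å (0.01), C9-N3 at 2.24 Å (0.06). The point at 97% of that stretch is not the path's end: its energy stands 30.6 kcal/mol above the minimum at the product end of the path. The step carries a 2.3 kcal/mol reaction energy in electronic energy between the minima at the two ends of the path at B3LYP-D3(BJ)/def2-SVP in the gas phase.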